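`Cl/[CH:5]=[CH:6]/[CH:7]=[CH2:9].C[N:4]=[O:1]`

Chlorine sits right on C5, a terminal carbon of the chain in `Cl/[CH:5]=[CH:6]/[CH:7]=[CH2:9]`, and a methyl group sits right on N4 in `C[N:4]=[O:1]`. So both substituents stand on atoms that react, and those two atoms end up joined to each other. Besides its chlorine, C5 carries one hydrogen. The inner carbons C6 and C7 carry one hydrogen each and no other group. C9, the far end of the chain, is a bare methylene end. O1 carries no substituent at all; its one partner is N4.

What the molecules are, for later me: the first is a butadiene with chlorine on one terminus, drawn with the chlorine and the rest of the chain trans across the double bond at C5. The second is nitrosomethane, with a methyl group on a nitrogen that is double-bonded to oxygen.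

Now the bonds. C5-N4 forms, linking the chlorine-bearing carbon to the methyl-bearing nitrogen, and C9-O1 forms, linking the methylene end to the oxygen. Along the chain, C5-C6 drops to a single bond, C7-C9 drops to a single bond, and C6-C7 rises to a double bond. In the other partner, N4-O1 drops to a single bond.

The product is `C[N:4]1[C@H:5](Cl)[CH:6]=[CH:7][CH2:9][O:1]1`, a six-membered ring. Going round it from nitrogen: N4, C5, C6, C7, C9, O1, and back to N4. Nitrogen and oxygen are ring neighbours. The methyl group stays on N4. The chlorine stays on C5, which now lies between N4 and C6 and is drawn as a stereocentre of defined configuration. So methyl and chlorine end up on adjacent ring atoms, and C9 is a ring methylene bonded to oxygen.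

As drawn, this reaction is a hetero-Diels-Alder reaction of a diene with a heterodienophile; a card of that class is counted over 34 such reactions that we have computed ourselves, each with a path that joins its two ends; all of them are computed here along the path that takes the endo approach, form pairings other than those of a cyclopentadiene, a furan, butadiene, a 1-substituted open-chain diene or a 2-substituted open-chain diene with an aliphatic aldehyde, and have 7 to 9 non-hydrogen atoms in all. The level is ωB97M-V/def2-TZVP//B3LYP-D3(BJ)/def2-SVP in the gas phase, the energies are electronic, and a barrier counts from the separated molecules. From 11.8 kcal/mol to 19.4 kcal/mol run the middle eight tenths of the card's barriers; the median of all is 13.6 kcal/mol. How far such an estimate carries, the members show: left out in turn and given the median of the others, they are missed by 2.8 kcal/mol on the mean; for 59% of them the estimate lies within two kcal/mol. The card's estimate for this reaction, made without it, comes to 13.5 kcal/mol. The barrier from the calculation itself is 13.6 kcal/mol. This barrier lies inside the span in which eight of ten of the card's barriers lie. At 0.1 kcal/mol too low, the estimate's miss is smaller than the card's mean error of 2.8 kcal/mol. At the saddle point, for C5-N4 eight of ten of the card's reactions have 1.66 Å to 1.97 Å, the card estimates 1.93 Å, and the calculation gives 1.92 Å; for C9-O1 eight of ten of the card's reactions have 2.06 Å to 2.64 Å, the card estimates 2.56 Å, and the calculation gives 2.57 Å. By how far its bonds have changed, this is an early transition state.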